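`O=[C:4]1[O:3][CH2:1][C@H:8]1c1ccncc1`

The reactant is a four-membered ring built from the carbonyl carbon C4, the ring oxygen O3, the methylene carbon C1 and C8. C4 also carries the exocyclic carbonyl oxygen, and C8 carries one hydrogen and a pyridine ring, joined through the ring carbon opposite the nitrogen. The reaction as drawn is `O=[C:4]1[O:3][CH2:1][C@H:8]1c1ccncc1>>O=[C:4]=[O:3].c1cc([CH:8]=[CH2:1])ccn1`. As drawn, from left to right, this step is a loss of carbon dioxide from a beta-lactone ([2+2] cycloreversion to an alkene). As drawn, C8-C4 breaks and C1-O3 breaks, so two bonds break; C8-C1 rises to a double bond and O3-C4 rises to a double bond.

The forecaster reasoned that a fully synchronous process would be formally forbidden. The forecaster expected the pyridine ring to delocalize charge or spin developing on C8, and that delocalization should lower the barrier relative to an unsubstituted beta-lactone. The forecaster thought that opening the four-membered ring and forming carbon dioxide would outweigh the lost bonds. Conjugation of the new vinyl group with the pyridine ring should add to that driving force.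

Unless something else is named, an energy here is an electronic energy at ωB97M-V/def2-TZVP on geometries from B3LYP-D3(BJ)/def2-SVP in the gas phase, and a barrier is counted from the reactant at its lowest located minimum. For this saddle point, the calculation arrives at a barrier of 42.1 kcal/mol in electronic energy above the reactant at its lowest located minimum at ωB97M-V/def2-TZVP//B3LYP-D3(BJ)/def2-SVP in the gas phase. The blind forecast of 42.0 kcal/mol for the barrier in electronic energy above the reactant at its lowest located minimum at ωB97M-V/def2-TZVP//B3LYP-D3(BJ)/def2-SVP in the gas phase was 0.1 kcal/mol too low, which counts as a hit.

The vibrations enter next, and the first kind of energy along that road has a barrier of 39.4 kcal/mol in electronic energy with zero-point energy above the reactant at its lowest located minimum at ωB97M-V/def2-TZVP//B3LYP-D3(BJ)/def2-SVP in the gas phase. The next entry is a barrier of 39.7 kcal/mol in enthalpy above the reactant at its lowest located minimum at ωB97M-V/def2-TZVP//B3LYP-D3(BJ)/def2-SVP in the gas phase. Then comes a barrier of 39.1 kcal/mol in free energy (harmonic, 1 atm) above the reactant at its lowest located minimum at ωB97M-V/def2-TZVP//B3LYP-D3(BJ)/def2-SVP in the gas phase. Going from electronic energy to free energy (harmonic, 1 atm) at B3LYP-D3(BJ)/def2-SVP in the gas phase lowers the barrier, counted from the reactant at its lowest located minimum, by 3.1 kcal/mol.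

The treatment of low modes after Grimme places the entropy of each vibration between that of a harmonic oscillator and that of a free rotor, closer to the rotor the softer the vibration, while zero-point energy and enthalpy stay harmonic. This treatment yields a barrier of 39.2 kcal/mol in free energy (low modes after Grimme, 1 atm) above the reactant at its lowest located minimum at ωB97M-V/def2-TZVP//B3LYP-D3(BJ)/def2-SVP in the gas phase. The other standard state brings a barrier of 39.1 kcal/mol in free energy (harmonic, 1 M) above the reactant at its lowest located minimum at ωB97M-V/def2-TZVP//B3LYP-D3(BJ)/def2-SVP in the gas phase and a barrier of 39.2 kcal/mol in free energy (low modes after Grimme, 1 M) above the reactant at its lowest located minimum at ωB97M-V/def2-TZVP//B3LYP-D3(BJ)/def2-SVP in the gas phase.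

The count also has a starting point of its own on the path, which yields a barrier of 42.1 kcal/mol in electronic energy above the minimum at the reactant end of the path at ωB97M-V/def2-TZVP//B3LYP-D3(BJ)/def2-SVP in the gas phase.

The step leads on to carbon dioxide and the vinylpyridine. The path has a reaction energy of -19.1 kcal/mol in electronic energy between the minima at the two ends of the path at B3LYP-D3(BJ)/def2-SVP in the gas phase. The calculation also has a reaction energy of -16.2 kcal/mol in electronic energy between the minima at the two ends of the path at ωB97M-V/def2-TZVP//B3LYP-D3(BJ)/def2-SVP in the gas phase. The products reach a reaction energy of -13.0 kcal/mol in electronic energy between the separate, relaxed molecules of the two sides at ωB97M-V/def2-TZVP//B3LYP-D3(BJ)/def2-SVP in the gas phase. The blind forecast of -14.0 kcal/mol for the reaction energy in electronic energy between the separate, relaxed molecules of the two sides at ωB97M-V/def2-TZVP//B3LYP-D3(BJ)/def2-SVP in the gas phase was 1.0 kcal/mol too low, which counts as a hit.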